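`COC(=O)[C:8]#[N+:5][N-:1]C.C[N:9]=[C:4]=O`

Five atoms form the ring in which the bonds change at the saddle point: C8, N5 and N1 from one molecule, N9 and C4 from the other. The step as drawn is `COC(=O)[C:8]#[N+:5][N-:1]C.C[N:9]=[C:4]=O>>COC(=O)[c:8]1[n:5][n:1](C)[c:4](=O)[n:9]1C`. As drawn, from left to right, this step is a 1,3-dipolar cycloaddition of a nitrile imine to an isocyanate.

What has to happen between these structures? C8 carries the ester group and N1 a methyl group. N9 carries a methyl group too, and C4 is the central carbon of the isocyanate. Two bonds form, C8-N9 and N1-C4. The three atoms of the one molecule and the two of the other then stand in one ring of the product.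

Where do the structures of this path come from? The saddle point and the minima on both sides were optimised at B3LYP-D3(BJ)/def2-SVP. Every other level named here is a single point on those geometries.

How high is the barrier at the level of the optimisation? Throughout, energies are given in electronic energy at B3LYP-D3(BJ)/def2-SVP in the gas phase and a barrier is counted from the separated molecules, unless something else is named. For this saddle point the calculation finds a barrier that comes to 8.4 kcal/mol in electronic energy above the separated molecules at B3LYP-D3(BJ)/def2-SVP in the gas phase.

What does each other level give for the same saddle point? Begin with the same functional and a different basis set, which on those geometries yields a barrier that comes to 8.2 kcal/mol in electronic energy above the separated molecules at B3LYP-D3(BJ)/6-31G(d)//B3LYP-D3(BJ)/def2-SVP in the gas phase. A second functional on the original basis set brings a barrier that comes to 8.9 kcal/mol in electronic energy above the separated molecules at PBE0-D3(BJ)/def2-SVP//B3LYP-D3(BJ)/def2-SVP in the gas phase. That second functional with another basis set returns a barrier that comes to 12.4 kcal/mol in electronic energy above the separated molecules at PBE0-D3(BJ)/def2-TZVP//B3LYP-D3(BJ)/def2-SVP in the gas phase. A third functional, with its own basis set, gives a barrier that comes to 13.4 kcal/mol in electronic energy above the separated molecules at M06-2X/6-311+G(d,p)//B3LYP-D3(BJ)/def2-SVP in the gas phase.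

And the energy between the two ends of the step? The optimised minima have a -82.6 kcal/mol reaction energy in electronic energy between the separate, relaxed molecules of the two sides at B3LYP-D3(BJ)/def2-SVP in the gas phase. The first of the other levels, on the same geometries, gives a -81.6 kcal/mol reaction energy in electronic energy between the separate, relaxed molecules of the two sides at B3LYP-D3(BJ)/6-31G(d)//B3LYP-D3(BJ)/def2-SVP in the gas phase. The next one brings a -92.3 kcal/mol reaction energy in electronic energy between the separate, relaxed molecules of the two sides at PBE0-D3(BJ)/def2-SVP//B3LYP-D3(BJ)/def2-SVP in the gas phase. Its partner with the other basis set returns a -84.3 kcal/mol reaction energy in electronic energy between the separate, relaxed molecules of the two sides at PBE0-D3(BJ)/def2-TZVP//B3LYP-D3(BJ)/def2-SVP in the gas phase. The third functional yields a -84.9 kcal/mol reaction energy in electronic energy between the separate, relaxed molecules of the two sides at M06-2X/6-311+G(d,p)//B3LYP-D3(BJ)/def2-SVP in the gas phase.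

How far does each barrier stand from the one at the level of the optimisation? Taking the levels in the same order, in electronic energy in the gas phase, the change from B3LYP-D3(BJ)/def2-SVP to B3LYP-D3(BJ)/6-31G(d)//B3LYP-D3(BJ)/def2-SVP moves the barrier, counted from the separated molecules, by 0.2 kcal/mol: the two values count as about the same. For the second functional on the original basis set, in electronic energy in the gas phase, the change from B3LYP-D3(BJ)/def2-SVP to PBE0-D3(BJ)/def2-SVP//B3LYP-D3(BJ)/def2-SVP moves the barrier, counted from the separated molecules, by 0.5 kcal/mol: the two values count as about the same. With the other basis set on that functional, in electronic energy in the gas phase, the change from B3LYP-D3(BJ)/def2-SVP to PBE0-D3(BJ)/def2-TZVP//B3LYP-D3(BJ)/def2-SVP raises the barrier, counted from the separated molecules, by 4.0 kcal/mol. For the third functional, in electronic energy in the gas phase, the change from B3LYP-D3(BJ)/def2-SVP to M06-2X/6-311+G(d,p)//B3LYP-D3(BJ)/def2-SVP raises the barrier, counted from the separated molecules, by 5.0 kcal/mol.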